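`CN(C)C(=O)[CH:5]=[N+:8]=[N-:7].c1coc([C:4]#[CH:1])n1>>CN(C)C(=O)[C@@H:5]1[N:8]=[N:7][C:4](c2ncco2)=[CH:1]1`

`CN(C)C(=O)[CH:5]=[N+:8]=[N-:7].FC(F)[C:4]#[CH:1]>>CN(C)C(=O)[C@H:5]1[N:8]=[N:7][C:4](C(F)F)=[CH:1]1`

Each of the two reactions drawn here, read from left to right, is a 1,3-dipolar cycloaddition of a diazo compound to an alkyne.

The oxazol-2-yl member and the difluoromethyl member share one diazo compound, `CN(C)C(=O)[CH:5]=[N+:8]=[N-:7]`. Its carbon C5 carries a hydrogen and a dimethylamide group and is bonded to N8, the central nitrogen with the formal positive charge; N8 is bonded in turn to the terminal nitrogen N7, which has the formal negative charge. The partner in each member is a terminal alkyne: C1 carries a hydrogen, and C4 carries the group that tells the members apart.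

Two new bonds form, C5-C1 and N7-C4, and the same atoms react in both members. No bond breaks outright: C5-N8 drops to a single bond, and C1-C4 goes from a triple bond to a double bond.

The one change from member to member is the group on C4. In the oxazol-2-yl member it is a five-membered oxazole ring, bonded through the carbon that stands between its oxygen and its nitrogen. In the difluoromethyl member it is a carbon bearing two fluorines and one hydrogen. Either group sits directly on C4, an atom that gains a bond in the reaction.

Each product is a ring of five atoms, in the order C5, N8, N7, C4, C1, with a double bond between the two nitrogens. In that ring C5 is a tetrahedral carbon bearing its hydrogen and the dimethylamide group, and the varied group stands on C4.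

For either member a barrier is the height above the separated molecules; the geometries come from B3LYP-D3(BJ)/def2-SVP for both levels; no lower barrier is named where the two lie within 1.0 kcal/mol; all barriers here are electronic energies in the gas phase. The oxazol-2-yl member comes to a barrier of 20.7 kcal/mol at B3LYP/def2-SVP, the difluoromethyl member to one of 19.3 kcal/mol; the difluoromethyl member's is the lower by 1.4 kcal/mol. For the oxazol-2-yl member the barrier at B3LYP-D3(BJ)/def2-SVP is 13.2 kcal/mol, for the difluoromethyl member it is 11.9 kcal/mol; the gap is 1.3 kcal/mol, and the lower barrier is the difluoromethyl member's. The oxazol-2-yl member's barrier moves by -7.5 kcal/mol from B3LYP/def2-SVP to B3LYP-D3(BJ)/def2-SVP, the difluoromethyl member's by -7.4 kcal/mol; the gap between the two, counted as the difluoromethyl member's barrier less the oxazol-2-yl member's, changes from -1.4 kcal/mol to -1.3 kcal/mol, by 0.1 kcal/mol. For the 327 pairs counted in this class, which 313 reactions make up, by size, the median move is 6.9 kcal/mol for a barrier and 0.7 kcal/mol for a gap, and eight gaps of ten move by 1.8 kcal/mol or less; where the gap is called at B3LYP/def2-SVP, in 238 pairs, the order holds at B3LYP-D3(BJ)/def2-SVP in 184, turns in 11 and is too close to call in 43; this pair is one of those counted. For a further pair of this class, the gap at B3LYP-D3(BJ)/def2-SVP is usually found within 1.8 kcal/mol of the gap at B3LYP/def2-SVP; a single barrier is another matter: its median move, 6.9 kcal/mol, is at least twice the gap's, 0.7 kcal/mol; the 1.8 kcal/mol comes from the spread of the gaps' moves and holds nothing of the error of either level. Here the gap moves by 0.1 kcal/mol and so lies within the 1.8 kcal/mol that eight of ten keep; the order of the two holds, with the difluoromethyl member the lower at B3LYP/def2-SVP as at B3LYP-D3(BJ)/def2-SVP.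

How often such an estimate holds was counted on some computed cases of the class; for further cases it may hold less often.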